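In `CC(=O)[N-:6][N+:9](C)=[CH2:7].C/[CH:2]=[CH:3]\C=O>>CC(=O)[N:6]1[N:9](C)[CH2:7][C@H:2](C)[C@@H:3]1C=O`, the bonds to be made are C7-C2 and N6-C3. The step drawn here, read from left to right, is a 1,3-dipolar cycloaddition of an azomethine imine to an alkene. The dipole is `[CH2:7]=[N+:9](C)[N-:6]C(C)=O`, an open chain of three atoms: C7, N9 and N6. N9 carries the formal plus charge and a methyl group, and a double bond ties it to C7, a methylene end. N6 carries the formal minus charge and an acetyl group. The alkene is `C/[CH:2]=[CH:3]\C=O`: C2 bears a methyl group, C3 bears a formyl group, and these two groups stand cis across the double bond. C7-N9 drops to a single bond, and C2-C3 drops to a single bond. New in `CC(=O)[N:6]1[C@@H:3](C=O)[C@@H:2](C)[CH2:7][N:9]1C` is a five-membered ring of N6, N9, C7, C2 and C3, in which N6 and N9 stand side by side and both formal charges are gone. C2 and C3 are now stereocentres, each with one hydrogen, and the drawing fixes the configuration of both. Gas phase, electronic energies, barriers from the separated molecules; the geometries come from B3LYP-D3(BJ)/def2-SVP. This step's barrier is 2.6 kcal/mol at B3LYP-D3(BJ)/def2-SVP and 7.1 kcal/mol at B3LYP-D3(BJ)/def2-TZVP: it moves by +4.5 kcal/mol. In its class 339 steps are computed alike, median move +4.9 kcal/mol; the middle eight tenths reach from +3.8 kcal/mol to +6.1 kcal/mol: this step lies inside that span. What carries over to a next step computed alike is the barrier at B3LYP-D3(BJ)/def2-SVP plus the class's median, with an allowance of 1.2 kcal/mol, as an estimate of the barrier at B3LYP-D3(BJ)/def2-TZVP: of the steps counted, eight of ten or more bear that out. By themselves this step's two barriers differ by 4.5 kcal/mol; the sum with the median is 7.5 kcal/mol, 0.4 kcal/mol the distance left: within the allowance. This step does not belong to the 339 steps counted.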